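`[C-:11]#[O+:1]` and `[H]/N=[C:12](\C(=O)O)[NH:6]O` stand at the start of the first reaction; `C[CH:2]=[CH2:9]` and `N/C(O)=C\[CH:8]=O` stand at the start of the second reaction.

In the first reaction, carbon monoxide is drawn with a triple bond between C11 and O1, a negative formal charge on C11 and a positive formal charge on O1. That molecule has no further atoms, so any new neighbour of C11 has to come from the other structure.

The other structure is built around C12. Three groups sit on that carbon: an imine nitrogen with its hydrogen, joined by a double bond; a carboxylic acid group; and N6, a nitrogen that bears one hydrogen and a hydroxyl group. The single bond from C12 to N6 is the link to watch.

In the second reaction, propene is drawn with C2 carrying the methyl group and one hydrogen, and with a double bond from C2 to the methylene end, C9. The other structure is an aldehyde. C8 bears the carbonyl oxygen and H8, and its third bond runs to a carbon-carbon double bond whose other carbon carries an amino group and a hydroxyl group. H8 is the one hydrogen of that drawing on a labelled atom, and the bond from C8 to H8 is the link to watch.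

The product of the first reaction is `[H]/N=[C:12](\C(=O)O)[C:11](=[O:1])[NH:6]O`. C11-C12 forms, N6-C11 forms and N6-C12 breaks. C11 now stands between C12 and N6, where the start has C12 and N6 directly bonded. C11-O1 is drawn triple at the start and double in the product, and the formal charges are gone. N6 still bears its hydroxyl group, and with the new carbonyl group beside it the end of the molecule is a hydroxamic acid group. The imine and the carboxylic acid group on C12 are drawn unchanged. The product has a chain of three carbons, the acid carbon, C12 and C11, where the starting structure has two. At the transition state three of the four named atoms form a ring, and a bond that changes lies outside it.

The product of the second reaction is `C[CH:2]([C:8](=O)/C=C(\N)O)[CH3:9]`. C2-C8 forms, C9-H8 forms and C8-H8 breaks. C2-C9 drops to a single bond. H8 ends on C9, and the methylene end is now a methyl group. C2 now carries two methyl groups, one hydrogen and C8, which makes an isopropyl group. C8 keeps its oxygen and the chain with the amino and hydroxyl groups, and has C2 in the place of H8: the aldehyde has become a ketone. At the transition state the reacting atoms form a ring of four atoms: C2, C8, H8 and C9.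

Side by side, the drawings share a frame. Each reaction makes one new carbon-carbon bond, and that bond ends at a carbonyl carbon. In each, two bonds form, one bond breaks and one further bond changes its order. No starting structure and no product in either reaction has a ring of its own.

They part in much else. The bond that breaks is a carbon-nitrogen bond in the first reaction and a carbon-hydrogen bond in the second. In the first reaction the carbonyl carbon comes from carbon monoxide and enters between two atoms that were bonded; in the second reaction the carbonyl carbon is there from the start, and the double bond of propene takes up both of its departing links' partners. Formal charges and a carboxylic acid group appear in the first reaction alone.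

Now for the place of hydrogen in the two drawings: one or more of the bonds that form or break in the second reaction end at a hydrogen atom, in the first reaction none does; both start from two molecules and end as one; the two are paired because their electronic barriers lie within 5.0 kcal/mol, their heavy atoms within three, they share no molecule and are not of one class.

The level is ωB97M-V/def2-TZVP on geometries from B3LYP-D3(BJ)/def2-SVP in the gas phase throughout; each barrier is counted from the separated molecules.

A frequency calculation at B3LYP-D3(BJ)/def2-SVP gives the zero-point and thermal terms; the temperature is 298.15 K.

From electronic energy to free energy, the first reaction's barrier in kcal/mol reads 68.9 (electronic energy), 68.6 (zero-point energy added), 67.7 (enthalpy), 78.7 (free energy, harmonic, 1 atm), 77.1 (free energy, low modes after Grimme, 1 M).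

The barrier of the second reaction, kind by kind, in kcal/mol: 67.6 (electronic energy), 67.1 (with zero-point energy), 66.5 (enthalpy), 79.3 (free energy, harmonic, 1 atm), 77.8 (free energy, low modes after Grimme, 1 M).

Moving the standard state from 1 atm to 1 M lowers both free-energy barriers by 1.9 kcal/mol at 298.15 K (RT ln 24.46): in each reaction two molecules become one saddle point.

The low modes' treatment after Grimme moves the first reaction's barrier by +0.3 and the second's by +0.4 kcal/mol in the last step, apart from the standard state.

In electronic energy the first reaction's barrier is the higher by 1.3 kcal/mol; in free energy (low modes after Grimme, 1 M) the two lie within 1.0 kcal/mol of each other: the gap has closed to within that mark.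

Zero-point energy changes the first reaction's barrier less the second's by +0.2, the step to enthalpy by -0.3, the step to free energy by -1.8 and the last step by -0.1 kcal/mol: -2.0 kcal/mol in all, from +1.3 kcal/mol in electronic energy to -0.7 kcal/mol in free energy (low modes after Grimme, 1 M); a plus raises the first reaction's barrier against the second's.

Of the four steps the step to free energy moves the gap most; that step leads in 42 of every 100 pairs of this kind (a hydrogen at the changing bonds in one reaction alone; both from two molecules to one) chosen as this one is, computed alike, in which one step leads at all.

Going from enthalpy to free energy (harmonic, 1 atm) moves the second reaction's barrier by +12.8 and the first reaction's by +11.0 kcal/mol: the second reaction's step is the higher by 1.8 kcal/mol.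

The first reaction: translation +10.5, rotation +2.9, vibrations -2.4 kcal/mol: together the step of +11.0 kcal/mol from enthalpy to free energy (harmonic, 1 atm).

The second reaction: translation +10.7, rotation +5.7, vibrations -3.6 kcal/mol: together the step of +12.8 kcal/mol from enthalpy to free energy (harmonic, 1 atm).

The gap between the two steps comes from the motion of whole molecules (translation and rotation), 3.0 kcal/mol; 1.2 kcal/mol of it is taken back by the vibrations; in 82 of 100 pairs of this kind in which this step leads the larger of the two differences comes from the motion of whole molecules.

In 67 of 100 pairs of this kind the zero-point step is the lower where a hydrogen is among the atoms whose bonds form or break; in this pair the two zero-point steps are about the same; here every pair of the kind is counted, whichever step leads, and only the two zero-point steps are compared.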